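I begin with the drawing: `C(C#CCC)COc1nsnc1C1=CC[C@H](C)[N:7](C)C1.[CH2:2](C(NC)=O)[Cl:6]>>CCC#CCCOc1nsnc1C1=CC[C@H](C)[N@+:7](C)([CH2:2]C(=O)NC)C1.[Cl-:6]`. The substrate carries N7 as a tertiary ring nitrogen. N7 bears a methyl group, and one of its ring neighbours bears another methyl group. In the chloroacetamide, C2 is a methylene carbon between Cl6 and the amide carbonyl. The amide nitrogen carries a hydrogen and a methyl group. Two bonds change. N7-C2 forms and C2-Cl6 breaks. In kind, the step is a substitution of halide by a tertiary amine.

What should this cost? I take the forecaster's reasoning first. The forecaster reasoned that two neutral partners giving an ion pair would pay for it in energy. It thought the carbonyl next to C2 would ease the barrier. The amide hydrogen should lean towards the departing chloride and ease it further. That contact should also help C2-Cl6 stretch. The forecaster expected a contact from the same hydrogen in the reactants to add to the barrier. The two methyl groups near N7 should cost some energy too. The forecaster judged that they would keep N7-C2 slightly long. It weighed these effects into one barrier and one length for each bond.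

Now the geometry. In the calculation I see C2-Cl6 measuring 1.79 Å at the path's reactant end. The new bond comes with N7-C2 measuring 1.51 Å at the path's end. The optimised structure between them has N7-C2 at 2.04 Å and C2-Cl6 at 2.32 Å at the saddle. On the forming bond, the forecast of 2.03 Å for N7-C2 was 0.01 Å too short. The guess of 2.40 Å for C2-Cl6 came out 0.08 Å too long.

Next the bonding. GFN2-xTB gave both the charges and the Wiberg bond orders. I read an N7-C2 bond order of 0.36 at the saddle beside a C2-Cl6 bond order of 0.49.

Which partner gives electrons? The substrate has given up charge at the transition state, and the chloroacetamide has taken up charge at the saddle point.

I commit to the height last. OrbMol v2 (a neural network potential) yielded both energies and geometries. Barriers start from the partners' complex, in gas-phase electronic energy, unless noted. The climb comes out as a barrier of 29.2 kcal/mol. The blind guess of 23.0 kcal/mol for the barrier ended up 6.2 kcal/mol too low. The barrier comes from a single starting conformer. The potential stands in for ωB97M-V in def2-TZVPD.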